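Start with the frontier orbitals, and name the molecules to do it: partner A is `C[C:6]#[N+:2][S-:9]`, which bears N2, C6 and S9, and partner B is `C/[CH:8]=[N:3]/c1ccc([N+](=O)[O-])cc1`, which bears N3 and C8. The calculation places the HOMO of partner A at -5.7 eV at B3LYP-D3(BJ)/def2-SVP and the LUMO of partner A at -0.2 eV at B3LYP-D3(BJ)/def2-SVP. Next to those stand the HOMO of partner B at -6.9 eV at B3LYP-D3(BJ)/def2-SVP and the LUMO of partner B at -2.5 eV at B3LYP-D3(BJ)/def2-SVP. Which pairing of a filled orbital with an empty one lies closer? Here, the gap from the HOMO of partner B to the LUMO of partner A at B3LYP-D3(BJ)/def2-SVP, 6.7 eV, is larger than the gap from the HOMO of partner A to the LUMO of partner B at B3LYP-D3(BJ)/def2-SVP, 3.3 eV.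

Now the step itself, as drawn: `C[C:6]#[N+:2][S-:9].C/[CH:8]=[N:3]/c1ccc([N+](=O)[O-])cc1>>C[C:6]1=[N:2][S:9][N:3](c2ccc([N+](=O)[O-])cc2)[C@@H:8]1C`. The step drawn here, read from left to right, is a 1,3-dipolar cycloaddition of a nitrile sulfide to an imine. This way round is one of two ways in which these two partners could add; calculation alone does not settle which way such partners take in an experiment.

Reading the drawing, C6 carries a methyl group and is triple-bonded to N2, and N2 leads on to S9. On the other molecule, C8 carries a methyl group and a hydrogen, N3 carries the nitrophenyl ring, and C8-N3 is drawn as a double bond. Two bonds have to form, C6-C8 and S9-N3. C8-N3 drops to a single bond, and C6-N2 is drawn as a double bond on the product side. The product holds a five-membered ring.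

What is open? How long are the two new contacts at the saddle point, how far has each come, and does the path stop anywhere on the way? The optimised structure has 2.01 Å for C6-C8 and 2.70 Å for S9-N3 at the transition state. The product end has a C6-C8 distance of 1.53 Å at the product end of the path and an S9-N3 distance of 1.76 Å. For how far the bonds have come, note the terms: by bond order is meant the Wiberg bond order in the IAO basis, by charge the IAO charge, at B3LYP-D3(BJ)/def2-SVP. The saddle point shows a C6-C8 bond order of 0.42 at the transition state and an S9-N3 bond order of 0.25. The two drawn multiple bonds stand at a C6-N2 bond order of 2.06 and a C8-N3 bond order of 1.49. In terms of progress, C6-C8 has made 43% of its change in bond order, and S9-N3 has made 28% of its change in bond order. The two forming bonds have made 35% of their change in bond order on average, and the saddle point is early. As for stops on the way, the path runs in one stage.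

Does the sulfur end of partner A change its charge on the way in? The calculation has S9 with a charge of -0.16 e at the reactant end of the path and S9 with a charge of 0.13 e at the transition state.

Now the energies. For all of them, what follows is free energy (harmonic, 1 atm) at M06-2X/def2-TZVP on geometries from B3LYP-D3(BJ)/def2-SVP in the gas phase, with each barrier counted from the separated molecules, wherever nothing else is named. How high is the climb? The step needs a barrier that comes to 32.6 kcal/mol above the separated molecules, in free energy (harmonic, 1 atm) at M06-2X/def2-TZVP//B3LYP-D3(BJ)/def2-SVP in the gas phase.

What does it cost to bend each partner into shape? On this, the electronic distortion energy of partner A at B3LYP-D3(BJ)/def2-SVP in the gas phase, 19.2 kcal/mol, is larger than that of partner B, 10.1 kcal/mol. Set against that stands the attraction between the bent partners: the 19.2 kcal/mol of electronic energy to distort partner A, the 10.1 kcal/mol of electronic energy to distort partner B and the electronic interaction energy of -18.5 kcal/mol between them add up to the barrier of 10.8 kcal/mol in electronic energy above the separated molecules at B3LYP-D3(BJ)/def2-SVP in the gas phase.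

Where does the step end? It ends at a reaction energy that comes to -12.3 kcal/mol between the separate, relaxed molecules of the two sides, in free energy (harmonic, 1 atm) at M06-2X/def2-TZVP//B3LYP-D3(BJ)/def2-SVP in the gas phase.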